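How high is the barrier of the step `C/[CH:3]=[CH:10]/C.CC(C)[C:9](=[O:4])[O:8][OH:1]>>C[C@@H:3]1[C@@H:10](C)[O:1]1.CC(C)[C:9]([OH:4])=[O:8]`, and how far have its bonds come at the transition state? The forecaster saw only the structures, the bonds that change, the level, the medium and what was asked; it saw no number of the calculation. As drawn, from left to right, this step is an epoxidation of an alkene by a peracid (the Prilezhaev reaction). Partner A is `C/[CH:3]=[CH:10]/C`, which bears C3 and C10, and partner B is `CC(C)[C:9](=[O:4])[O:8][OH:1]`, which bears O1, O4, H1, O8 and C9. Read from the structures, C3-O1, C10-O1 and H1-O4 form, while O1-H1 and O1-O8 break. C3-C10 and C9-O4 each drop to a single bond, and O8-C9 rises to a double bond. O1 passes from partner B to partner A, and H1 stays within partner B.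

The forecaster reasoned that the two methyl groups would raise the pi orbital of partner A and make it a better nucleophile toward O1. The forecaster judged that the isopropyl group on C9 would slightly reduce the electrophilicity of the peroxide. The forecaster reasoned from these effects to a figure for the barrier above the complex of the two partners. The forecaster argued that the weak peroxide bond and the exothermic process would leave the forming carbon-oxygen bonds long at the transition state. H1 should stay mostly attached to O1 at that point, and the transfer to O4 should finish after the barrier. The forecaster concluded that long forming bonds and an incomplete proton shift would put the transition state early.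

The saddle point comes first. The calculation locates it with a single imaginary frequency of 415i cm-1. The optimised structure has a C3-O1 distance of 2.08 Å at the transition state. The forecast of 2.05 Å for C3-O1 proved 0.03 Å too short, which counts as a hit. On the other carbon, the structure has a C10-O1 distance of 2.11 Å. The migrating hydrogen stands at an H1-O4 distance of 1.62 Å. The forecast of 1.55 Å for H1-O4 proved 0.07 Å too short, which counts as a hit. The two breaking bonds are the next question. The bond to the hydrogen shows an O1-H1 distance of 1.01 Å, against an O1-H1 distance of 0.99 Å at the reactant end of the path. The peroxide link shows an O1-O8 distance of 1.84 Å at the transition state, against an O1-O8 distance of 1.43 Å at the reactant end of the path.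

How far have the bonds come at this point? Bond orders are Wiberg bond orders in the IAO basis and charges are IAO charges, at B3LYP-D3(BJ)/def2-SVP. The bond order of C3-O1 at the transition state, 0.29, and that of C10-O1, 0.28, are about the same. The bond order of O1-O8 at the transition state, 0.51, is smaller than that of O1-H1, 0.71. For the oxygen transfer, C3-O1 has covered 32% of the way to its product bond order at the transition state, and C10-O1 has covered 31% of the way to its product bond order. At the peroxide link, O1-O8 has covered 47% of the way to its product bond order. At the hydrogen, H1-O4 has covered 15% of the way to its product bond order, and O1-H1 has covered 10% of the way to its product bond order. The several forming and breaking bonds have made 27% of their change in bond order on average. The blind forecast that the transition state would be early holds: the saddle point is early. Along the path the bonds change in one stage.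

The frontier orbitals of the two partners enter next. The gap from the HOMO of partner B to the LUMO of partner A at B3LYP-D3(BJ)/def2-SVP, 8.4 eV, is larger than the gap from the HOMO of partner A to the LUMO of partner B at B3LYP-D3(BJ)/def2-SVP, 6.3 eV. On the charge, partner A has given up 0.35 e of charge at the transition state, and partner B has taken up 0.35 e of charge at the transition state.

Now the energies. Energies are given in enthalpy at ωB97M-V/def2-TZVP//B3LYP-D3(BJ)/def2-SVP in the gas phase and a barrier is counted from the complex of the two partners, unless something else is named. The cost of reaching the saddle point falls on the two partners in turn: the electronic distortion energy of partner A at B3LYP-D3(BJ)/def2-SVP in the gas phase, 1.4 kcal/mol, is smaller than that of partner B, 26.4 kcal/mol. Against this cost stands an electronic interaction energy of -17.5 kcal/mol between the two distorted partners at the transition state at B3LYP-D3(BJ)/def2-SVP in the gas phase. The whole step comes with a -54.4 kcal/mol reaction energy at ωB97M-V/def2-TZVP//B3LYP-D3(BJ)/def2-SVP in the gas phase, in enthalpy, between the minima at the two ends of the path.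

The height that the question asks for remains. Level after level on the same structures (the saddle point and the minima on both sides, from B3LYP-D3(BJ)/def2-SVP), the barrier in enthalpy above the complex of the two partners in the gas phase reads 15.6 kcal/mol at B3LYP-D3(BJ)/def2-SVP, 14.0 kcal/mol at B3LYP-D3(BJ)/6-31G(d), 28.4 kcal/mol at M06-2X/6-31G(d), 18.2 kcal/mol at PBE0-D3(BJ)/def2-TZVP and 24.8 kcal/mol at ωB97M-V/def2-TZVP. The blind forecast of 14.0 kcal/mol for the barrier in enthalpy above the complex of the two partners at ωB97M-V/def2-TZVP//B3LYP-D3(BJ)/def2-SVP in the gas phase proved 10.8 kcal/mol too low.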